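`C=C[C:1]#[N+:2][O-:5].CC(C)N(C)[C:8]#[N:4]`

The bonds to be made are C1-N4 and O5-C8, in the step `C=C[C:1]#[N+:2][O-:5].CC(C)N(C)[C:8]#[N:4]>>C=C[c:1]1[n:2][o:5][c:8](N(C)C(C)C)[n:4]1`.

The step drawn here, read from left to right, is a 1,3-dipolar cycloaddition of a nitrile oxide to a cyano group.

What stands on the left side? The first molecule, `C=C[C:1]#[N+:2][O-:5]`, is the nitrile oxide: C1 is triply bonded to N2, N2 bears a formal positive charge, and O5 bears a formal negative charge. A vinyl group sits on C1. The second molecule, `CC(C)N(C)[C:8]#[N:4]`, holds the cyano group, with C8 triply bonded to N4. On C8 sits an amino nitrogen that carries a methyl group and an isopropyl group.

What stands on the right side? One molecule, `C=C[c:1]1[n:2][o:5][c:8](N(C)C(C)C)[n:4]1`, an oxadiazole. Its five-membered ring holds C1, N2 and O5 from the nitrile oxide, and C8 and N4 from the cyano group. No atom of it bears a formal charge.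

Where do the new bonds run? C1-N4 joins the carbon of the nitrile oxide to the nitrogen of the cyano group. O5-C8 joins the oxygen of the nitrile oxide to the carbon of the cyano group. Both are single bonds as drawn.

Which bonds are gone? No link between two atoms is lost outright. Drawn with alternating ring bonds, the triple bond C1-N2 becomes a double bond, and the triple bond N4-C8 becomes a double bond.

The geometries, the harmonic frequencies and the energies all come from one level, B3LYP-D3(BJ)/def2-SVP in the gas phase; each reaction energy is the difference between the separate, relaxed molecules of the two sides: what the product side has, less what the reactant side has; in this class two molecules become one.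

This step's reaction energy is -63.6 kcal/mol in electronic energy and -59.1 kcal/mol with zero-point energy: a correction of +4.5 kcal/mol.

The correction is a change in zero-point energy, the energy that every vibration keeps even at absolute zero: where two molecules join, part of their translation and rotation turns into new vibrations, which add to the product side's zero-point energy.

Whatever the class, over 22,029 computed steps in which two molecules become one, the largest with 28 non-hydrogen atoms, +4.5 kcal/mol is the median correction, and from +3.4 kcal/mol to +5.6 kcal/mol lie four in five; without a class to go by, the estimate is the electronic reaction energy plus 4.5 kcal/mol, give or take 1.1 kcal/mol. That count is mostly of cycloadditions, though, and a whole class of any kind can lie outside its margin.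

For the 66 steps counted in this class alone the correction has a median of +4.1 kcal/mol and spans +3.7 kcal/mol to +5.3 kcal/mol in four cases of five; the step told here stands inside that range.

For a further step of the class: add 4.1 kcal/mol to its electronic reaction energy to obtain the one with zero-point energy; margin 1.2 kcal/mol (how far that range reaches from its median); such a margin covers the correction alone and says nothing of how accurate either reaction energy is.

On this step the rule by the count of molecules gives -59.1 kcal/mol, which is the computed value to the tenth.

With the class known, -63.6 kcal/mol plus 4.1 kcal/mol comes to -59.5 kcal/mol, which leaves 0.4 kcal/mol to the computed -59.1 kcal/mol, inside the class's margin of 1.2 kcal/mol; of the two the rule by the count of molecules lands nearer.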